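Notes to self on this fragmentation, starting from the drawing. The reactant is `C=[CH:2][CH:7](O)[CH2:5][C:1](=O)CO`. C7 carries a hydroxyl group and a vinyl group, and C2 is the vinyl carbon bonded to C7. C5 is a methylene that links C7 to C1. C1 is the ketone carbon, with a hydroxymethyl group on its other side. The products are the enol `O[CH:7]=[CH2:5]` and the vinyl ketone `C=[CH:2][C:1](=O)CO`.

Reading the two sides against each other gives the bookkeeping. C7-C2 breaks. C1-C2 forms, so the vinyl group ends up on the ketone carbon. C5-C1 breaks. C7-C5 rises to a double bond in the enol. The four reacting atoms C2, C7, C5 and C1 make a ring of four atoms at the transition state.

What would one expect from the structures alone? The forecaster reasoned that a four-centre cyclic shift of this kind should be costly. It thought that the barrier would still get some relief from the groups present. In the forecaster's view the hydroxyl on C7 could push electron density in as C7 gives up C2, and the forecaster pictured the ketone carbon as the acceptor for the migrating vinyl carbon. From that push the forecaster inferred that C7-C2 should loosen ahead of C5-C1, and that C5-C1 would let go only once C1 had taken up the vinyl carbon. The forecaster judged that making and breaking would both be in progress at the saddle point, so the transition state should be central. The forecaster concluded that the path would run in two stages, migration and then fragmentation, since the C5-C1 cleavage was expected to trail.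

Now the calculation. Conventions, so I do not mix them up later: what follows is electronic energy at B3LYP-D3(BJ)/def2-SVP in the gas phase wherever nothing else is named, with each barrier counted from the minimum at the reactant end of the path. Also, by bond order is meant the Wiberg bond order in the IAO basis, by charge the IAO charge.

I start at the reactant end of the bond-changing stretch and look at the three bonds of the four-atom ring. 1% into the stretch of the path in which the bonds change, the electronic energy at B3LYP-D3(BJ)/def2-SVP in the gas phase stands at 27.5 kcal/mol above the minimum at the reactant end of the path; C1-C2 is 2.31 Å long (bond order 0.06), C7-C2 is 1.70 Å long (0.90), C5-C1 is 1.51 Å long (0.97).

Next thing to find is the top. The transition state comes at 41% of the stretch of the path in which the bonds change. The climb along this path comes out as a barrier of 69.7 kcal/mol in electronic energy above the minimum at the reactant end of the path at B3LYP-D3(BJ)/def2-SVP in the gas phase. A single point on the same geometry yields a barrier of 74.4 kcal/mol in electronic energy above the minimum at the reactant end of the path at ωB97M-V/def2-TZVP//B3LYP-D3(BJ)/def2-SVP in the gas phase. On the height: the blind forecast of 55.0 kcal/mol for the barrier in electronic energy above the minimum at the reactant end of the path at B3LYP-D3(BJ)/def2-SVP in the gas phase lies 14.7 kcal/mol under the calculated value. As for where the saddle point sits, the blind forecast that the transition state would be central holds: judged by how far the bond changes have come, the transition state is central.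

Beyond the top, the bond to watch is the one between the methylene and the ketone carbon, next to the new bond to the vinyl carbon. 76% into the stretch of the path in which the bonds change, the electronic energy at B3LYP-D3(BJ)/def2-SVP in the gas phase stands at 44.3 kcal/mol above the minimum at the reactant end of the path; C1-C2 is 1.52 Å long (bond order 0.95), C7-C2 is 2.47 Å long (0.03), C5-C1 is 1.97 Å long (0.34).

Which bond goes when? The halfway marks help here: C7-C2 reaches half of its change at 33% of the stretch of the path in which the bonds change, and C5-C1 reaches half of its change at 66% of that stretch. For the new bond, C1-C2 reaches half of its change at 37% of that stretch. The blind forecast that C7-C2 would change before C5-C1 along the path holds: along the path C7-C2 changes before C5-C1.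

Remaining question is whether this sequence splits the path into separate parts. The forecast that the path would run in two stages does not hold: along the path the bonds change in one stage.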